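`CN(C)C(=O)[CH:1]=[N+:6]=[N-:5].FC(F)[C:9]#[CH:8]>>CN(C)C(=O)[C@H:1]1[N:6]=[N:5][CH:8]=[C:9]1C(F)F`

`[CH2:1]=[N+:6]=[N-:5].FC(F)[C:9]#[CH:8]>>FC(F)[C:9]1=[CH:8][N:5]=[N:6][CH2:1]1`

Each of the two reactions drawn here, read from left to right, is a 1,3-dipolar cycloaddition of a diazo compound to an alkyne.

The dimethylcarbamoyl member and the hydrogen member share one alkyne, whose C9 carries a difluoromethyl group and whose C8 carries a hydrogen, and one reacting chain of three atoms, C1, N6 and N5, drawn with a positive formal charge on N6 and a negative one on N5. In each reaction two bonds form: C1-C9 joins the carbon end of the diazo unit to the substituted alkyne carbon, and N5-C8 joins the terminal nitrogen to the alkyne carbon that bears hydrogen. No atom leaves either molecule. In the same step C1-N6 drops to a single bond and C9-C8 drops to a double bond. The one group that is changed sits on C1, an atom that gains a bond: the dimethylcarbamoyl member has a dimethylcarbamoyl group there, attached through its carbonyl carbon, beside one hydrogen, and the hydrogen member has a second hydrogen in its place. Each product is a neutral ring of five atoms, C1, N6, N5, C8 and C9, with a double bond between N6 and N5 and another between C8 and C9. The difluoromethyl group stands on C9 in both products, next to C1, which is a ring methylene in the hydrogen member and carries the dimethylcarbamoyl group in the dimethylcarbamoyl member.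

For either member a barrier is the height above the separated molecules; no structure is optimised anew for either level: the geometries are those of B3LYP-D3(BJ)/def2-SVP; electronic energy and the gas phase apply to every barrier here; gaps of 1.0 kcal/mol or less are left uncalled. At M06-2X/def2-TZVP, the dimethylcarbamoyl member has a barrier of 19.1 kcal/mol and the hydrogen member one of 11.5 kcal/mol; the hydrogen member's is the lower by 7.6 kcal/mol. At ωB97M-V/def2-TZVP the calculation gives 17.6 kcal/mol for the dimethylcarbamoyl member and 10.7 kcal/mol for the hydrogen member; the hydrogen member's is the lower by 6.9 kcal/mol. Between M06-2X/def2-TZVP and ωB97M-V/def2-TZVP the two barriers move by -1.5 kcal/mol (the dimethylcarbamoyl member) and -0.8 kcal/mol (the hydrogen member): the gap (the hydrogen member's barrier less the dimethylcarbamoyl member's) goes from -7.6 kcal/mol to -6.9 kcal/mol and so moves by 0.7 kcal/mol. Taking the counted pairs of the class together, 412 pairs of 386 reactions, 1.7 kcal/mol is the median size of a barrier's move and 0.2 kcal/mol that of a gap's; eight of ten gaps move by 0.5 kcal/mol or less; the order that is called at M06-2X/def2-TZVP, in 314 pairs, stands at ωB97M-V/def2-TZVP in 297, is turned round in none and is too close to call in 17; this pair is among those counted. When a further pair of the class is taken up, what the gap is at M06-2X/def2-TZVP serves as the estimate at ωB97M-V/def2-TZVP, and eight of ten stay within 0.5 kcal/mol of that; the barriers themselves move at least twice as far: 1.7 kcal/mol in the median against 0.2 kcal/mol; what is counted is what the change of level does to a pair's gap, not the error of either level. With 0.7 kcal/mol, the move of this pair's gap lies beyond the allowance of 0.5 kcal/mol; and the order stands: the lower barrier is the hydrogen member's at M06-2X/def2-TZVP and at ωB97M-V/def2-TZVP.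

How often such an estimate holds was counted on some computed cases of the class; for further cases it may hold less often.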